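Start with what the forecaster had in hand, and what it lacked. It saw two drawn molecules, `O/[CH:5]=[CH:9]/O` and `N[CH:3]=[O:1]`, the drawn product `N[C@@H:3]1[O:1][C@@H:9](O)[C@@H:5]1O`, and the list of bonds that change. It saw no energy, no length and no charge from any calculation. You can read the same things off the drawings yourself. Each alkene carbon, C5 and C9, carries a hydroxyl group. C3 carries the amino group and is doubly bonded to O1. In the product C3-C5 is a new bond, O1-C9 is a new bond, and the molecule as drawn holds a ring of four atoms.

How did the reasoning run from there? The forecaster reasoned that closing two double bonds into such a small ring is electronically disfavoured. It therefore expected an uneven transition state. The forecaster thought the hydroxyl groups would make the alkene carbons nucleophilic, and it expected the carbonyl carbon to be the electrophilic site. C5 should then attack C3, while O1 would swing toward C9 with negative charge on it. The forecaster accordingly expected C3-C5 to be a forming bond of ordinary transition-state length, and it expected O1-C9 to be clearly longer. On the barrier, the forecaster argued that two pi bonds would have to be given up for a small ring. It also reasoned that separated charge should find scant support in a gas. The forecaster judged the reaction energy to be close to zero, and it concluded that the transition state should sit midway along the path.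

Now to the calculation, and names come before anything else: partner A is `O/[CH:5]=[CH:9]/O`, which bears C5 and C9, and partner B is `N[CH:3]=[O:1]`, which bears O1 and C3. What does the saddle point look like? The reacting atoms form a ring of four atoms there, and the path runs in one stage. The optimised structure has a C3-C5 distance of 1.99 Å at the transition state. The forecast of 2.05 Å for C3-C5 was 0.06 Å too long, which counts as a hit. Across the ring you find an O1-C9 distance of 2.00 Å. For this second contact, the forecast of 2.45 Å for O1-C9 was 0.45 Å too long.

How far have the bonds come at that point? You need one convention here: charges are IAO charges and bond orders are Wiberg bond orders in the IAO basis. With that settled, C3-C5 has covered 45% of the way to its product bond order at the transition state, and O1-C9 has covered 31% of the way to its product bond order. The average is a number of its own: the two forming bonds have made 38% of their change in bond order on average. On where the saddle point lies along the path, the blind forecast that the transition state would be central does not hold: this is an early transition state.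

What does it cost to bring the two molecules into this shape? A second convention is due: energies are given in electronic energy at B3LYP-D3(BJ)/def2-SVP in the gas phase, unless something else is named, and a barrier is counted from the separated molecules. Bending partner A into its saddle-point form takes an electronic distortion energy of partner A of 16.6 kcal/mol at B3LYP-D3(BJ)/def2-SVP in the gas phase. Partner B needs an electronic distortion energy of partner B of 18.2 kcal/mol at B3LYP-D3(BJ)/def2-SVP in the gas phase. Between them the calculation finds an electronic interaction energy of 16.5 kcal/mol between the two distorted partners at the transition state at B3LYP-D3(BJ)/def2-SVP in the gas phase.

How high is the barrier, then? Two other functionals, applied to the same structures, were asked as well. One returns a barrier in electronic energy above the separated molecules at M06-2X/def2-TZVP//B3LYP-D3(BJ)/def2-SVP in the gas phase that comes to 53.6 kcal/mol. The other returns a barrier in electronic energy above the separated molecules at ωB97M-V/def2-TZVP//B3LYP-D3(BJ)/def2-SVP in the gas phase that comes to 52.6 kcal/mol. The level of the geometries itself yields a barrier in electronic energy above the separated molecules at B3LYP-D3(BJ)/def2-SVP in the gas phase that comes to 51.2 kcal/mol. Set against that number, the blind forecast of 38.0 kcal/mol for the barrier in electronic energy above the separated molecules at B3LYP-D3(BJ)/def2-SVP in the gas phase was 13.2 kcal/mol too low.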